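`COc1ccc([N:4]=[N+:1]=[N-:2])cc1.C/[CH:6]=[CH:7]/C=O`

The ring of atoms in which the bonds change holds the five reacting atoms at the saddle point, N4, N1, N2, C6 and C7, in the reaction `COc1ccc([N:4]=[N+:1]=[N-:2])cc1.C/[CH:6]=[CH:7]/C=O>>COc1ccc([N:4]2[N:1]=[N:2][C@@H:6](C)[C@@H:7]2C=O)cc1`. As drawn, from left to right, this step is a 1,3-dipolar cycloaddition of an azide to an alkene.

Notes to self, partner by partner. One partner, `COc1ccc([N:4]=[N+:1]=[N-:2])cc1`, is an aryl azide. Its nitrogen chain runs N4, N1, N2: N4 is the nitrogen bonded to the benzene ring, N1 is the middle nitrogen with the formal positive charge, and N2 is the terminal nitrogen with the formal negative charge. A methoxy group stands on the benzene ring, para to N4.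

The other partner, `C/[CH:6]=[CH:7]/C=O`, is crotonaldehyde, drawn as the trans isomer. Its carbon-carbon double bond joins C6 and C7. C6 carries a methyl group and one hydrogen. C7 carries the aldehyde group and one hydrogen, and so the carbonyl carbon of that group is bonded directly to a reacting atom.

The product, `COc1ccc([N:4]2[N:1]=[N:2][C@@H:6](C)[C@@H:7]2C=O)cc1`, is a triazoline. Its ring runs N4, N1, N2, C6, C7 and back to N4. The aryl group stays on N4, the methyl group on C6 and the aldehyde group on C7, and both ring carbons are drawn as stereocentres.

Now the changes, atom by atom. Two bonds form: N4-C7 and N2-C6. The terminal nitrogen N2 therefore ends up on the carbon with the methyl group, and N4, the nitrogen with the aryl group, ends up on the carbon with the aldehyde group. N4-N1 drops to a single bond. C7-C6 drops to a single bond. Between N1 and N2 the drawing shows a double bond on both sides of the arrow, and in the product that double bond lies inside the ring. The formal charges on N1 and N2 are gone in the product. No atom leaves: the product holds every atom of the two partners. In the product N4 is bonded to the aryl carbon, N1 and C7, while C6 and C7 each keep their one hydrogen.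

At B3LYP-D3(BJ)/def2-SVP in the gas phase: electronic energies, counted from the complex of the two partners; a bond's progress is the share made of its change in Wiberg bond order between the path's two ends. 19.8 kcal/mol is the barrier, -15.5 kcal/mol the reaction energy. At the saddle point N4-C7 measures 2.16 Å (bond order 0.31) and N2-C6 measures 2.02 Å (bond order 0.43). There the two forming bonds have come 38% of their way on the mean; in its class, 434 steps computed alike, the median is 35% and eight of ten lie between 26% and 39%: this step lies at the upper edge of that span, within a point of its end. Up to a reaction energy of -21.0 kcal/mol, their median, these steps make up the more downhill half, with saddle points at a median of 34%; the other half at 37%: in this class the bonds have come less far at the saddle points of the more downhill steps; this step is of the less downhill half. Three classes computed alike, in the order of their median reaction energies, each with that median and with the median of how far the bonds have come at its saddle points: 274 steps of the kind a retro-Diels-Alder loss of dinitrogen from a 3,6-dihydropyridazine to a diene: -31.5 kcal/mol, 38%; this step's own class, 434 steps: -21.0 kcal/mol, 35%; 46 steps of the kind a 1,3-shift of a silyl group from nitrogen to oxygen: +9.2 kcal/mol, 51%. A next step of this step's class has 9 points to allow for around the class's median: eight of ten or more of its steps keep within that; less far the more downhill that next step is.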